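`C[C:2](=[CH2:8])[C:6](C)=[O:3].C1C[CH:7]=[CH:4]O1`

Where in this pair of molecules do the bonds change? In a ring of six reacting atoms at the saddle point, C8, C2, C6, O3, C4 and C7, and you can trace them in the reaction as drawn: `C[C:2](=[CH2:8])[C:6](C)=[O:3].C1C[CH:7]=[CH:4]O1>>C[C:2]1=[C:6](C)[O:3][C@H:4]2OCC[C@H:7]2[CH2:8]1`. The step drawn here, read from left to right, is a hetero-Diels-Alder reaction of a heterodiene with an alkene. What is the heterodiene? It is `[CH2:8]=[C:2](C)[C:6](C)=[O:3]`: C8 is a methylene end, double-bonded to C2; C2 carries a methyl group and is singly bonded to C6; C6 carries a second methyl group and a double bond to O3. And the alkene? It is `[CH:7]1=[CH:4]OCC1`, a five-membered ring with one ring oxygen and the double bond C7-C4. C4 bears one hydrogen and that ring oxygen; C7 bears one hydrogen and a ring methylene group. Which bonds change? C8-C7 forms at one end and O3-C4 forms at the other. C8-C2 drops to a single bond, C6-O3 drops to a single bond, C7-C4 drops to a single bond, and C2-C6 rises to a double bond. What is new in the product, `C[C:2]1=[C:6](C)[O:3][C@H:4]2OCC[C@H:7]2[CH2:8]1`? You now have a six-membered ring holding O3, fused to the five-membered ring at C7-C4. C4 bears two oxygens, O3 and the original ring oxygen, and C7 bears C8. In this class two molecules meet at the saddle point; level, geometries and harmonic frequencies: B3LYP-D3(BJ)/def2-SVP; ideal gases, 298.15 K, 1 atm each; barriers count from the separated molecules. This step's numbers are for its exo transition state, which lies above the endo one. The Gibbs free energy of activation is the electronic barrier plus the changes in zero-point energy and thermal enthalpy, plus the entropy term, which is minus the temperature times the change in entropy. This step's barrier: 15.3 kcal/mol in electronic energy, 29.9 kcal/mol in free energy; the correction is +14.6 kcal/mol. By itself the entropy term is +13.8 kcal/mol: two molecules that moved freely are one unit at the saddle point, and that motion is now vibration. In the 153 steps counted for this class the median correction is +14.6 kcal/mol, four in five from +13.8 kcal/mol to +15.5 kcal/mol; this step's correction lies inside that range. On a further step of the class add 14.6 kcal/mol to the electronic barrier and keep a margin of 0.9 kcal/mol: that held in at least four of five counted steps. On this step the rule predicts 29.9 kcal/mol, the calculation finds 29.9 kcal/mol, 0.0 kcal/mol away, inside the margin. B3LYP-D3(BJ)/def2-SVP puts this step's electronic barrier too low: on the same geometries ωB97M-V/def2-TZVP gives 23.2 kcal/mol.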